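Exam question: for the reaction `[CH:4]#[N+:6][NH-:9].COC(=O)C[C:7](C)=[CH2:3]>>COC(=O)C[C@:7]1(C)[CH:4]=[N:6][NH:9][CH2:3]1`, how high is the barrier at each level of theory on hand, when all of them use one set of optimised structures?

In `[CH:4]#[N+:6][NH-:9]`, C4 carries a single hydrogen and no other group, and it is joined to the positively charged N6; N9 carries a hydrogen and the negative charge. In `[CH2:3]=[C:7](C)CC(=O)OC`, C3 is a bare methylene end, while C7 bears a methyl group and a methylene link to the methyl ester group. C4-C7 and N9-C3 are the two bonds that form. C7-C3 drops to a single bond. C4-N6 is drawn triple on the left and double in `COC(=O)C[C@:7]1(C)[CH:4]=[N:6][NH:9][CH2:3]1`. That product holds a five-membered ring of C4, N6, N9, C3 and C7, and C7 keeps both of its groups as a ring carbon.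

The step drawn here, read from left to right, is a 1,3-dipolar cycloaddition of a nitrile imine to an alkene.

The saddle point and the minima on both sides were optimised at B3LYP-D3(BJ)/def2-SVP, and every other level here is a single point on those structures. At the saddle point, the reacting atoms form a ring of five atoms. How high is the barrier on these structures, what is the reaction energy, and how far do both numbers differ from level to level?

Unless something else is named, an energy here is an electronic energy at B3LYP-D3(BJ)/def2-SVP in the gas phase and a barrier is counted from the separated molecules. For the step as drawn, the calculation finds a 5.9 kcal/mol barrier in electronic energy above the separated molecules at B3LYP-D3(BJ)/def2-SVP in the gas phase. The overall change comes out as a reaction energy that comes to -62.1 kcal/mol in electronic energy between the separate, relaxed molecules of the two sides at B3LYP-D3(BJ)/def2-SVP in the gas phase.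

The first single point yields a 12.8 kcal/mol barrier in electronic energy above the separated molecules at B3LYP/6-31G(d)//B3LYP-D3(BJ)/def2-SVP in the gas phase. For the overall change it yields a reaction energy that comes to -55.6 kcal/mol in electronic energy between the separate, relaxed molecules of the two sides at B3LYP/6-31G(d)//B3LYP-D3(BJ)/def2-SVP in the gas phase. Going from B3LYP-D3(BJ)/def2-SVP to B3LYP/6-31G(d)//B3LYP-D3(BJ)/def2-SVP, in electronic energy in the gas phase, raises the barrier, counted from the separated molecules, by 6.9 kcal/mol.

The next single point brings an 8.3 kcal/mol barrier in electronic energy above the separated molecules at M06-2X/6-311+G(d,p)//B3LYP-D3(BJ)/def2-SVP in the gas phase. Beside it stands a reaction energy that comes to -67.4 kcal/mol in electronic energy between the separate, relaxed molecules of the two sides at M06-2X/6-311+G(d,p)//B3LYP-D3(BJ)/def2-SVP in the gas phase. Going from B3LYP-D3(BJ)/def2-SVP to M06-2X/6-311+G(d,p)//B3LYP-D3(BJ)/def2-SVP, in electronic energy in the gas phase, raises the barrier, counted from the separated molecules, by 2.4 kcal/mol.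

Two levels remain, and they share one basis set: PBE0-D3(BJ)/def2-TZVP and ωB97M-V/def2-TZVP. The former assigns the step an 8.4 kcal/mol barrier in electronic energy above the separated molecules at PBE0-D3(BJ)/def2-TZVP//B3LYP-D3(BJ)/def2-SVP in the gas phase, and the overall change receives a reaction energy that comes to -65.4 kcal/mol in electronic energy between the separate, relaxed molecules of the two sides at PBE0-D3(BJ)/def2-TZVP//B3LYP-D3(BJ)/def2-SVP in the gas phase. Going from B3LYP-D3(BJ)/def2-SVP to PBE0-D3(BJ)/def2-TZVP//B3LYP-D3(BJ)/def2-SVP, in electronic energy in the gas phase, raises the barrier, counted from the separated molecules, by 2.5 kcal/mol.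

The remaining single point assigns the step a 9.9 kcal/mol barrier in electronic energy above the separated molecules at ωB97M-V/def2-TZVP//B3LYP-D3(BJ)/def2-SVP in the gas phase, and the overall change receives a reaction energy that comes to -66.7 kcal/mol in electronic energy between the separate, relaxed molecules of the two sides at ωB97M-V/def2-TZVP//B3LYP-D3(BJ)/def2-SVP in the gas phase. Going from B3LYP-D3(BJ)/def2-SVP to ωB97M-V/def2-TZVP//B3LYP-D3(BJ)/def2-SVP, in electronic energy in the gas phase, raises the barrier, counted from the separated molecules, by 4.0 kcal/mol.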